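Start with what the forecaster could see: the structures of this step, the bonds that change and the question asked. It had no energy, no length and no picture of the transition state. You get the same view now: `[c:8]1(c(-n2cccc2)c[c:6]2CCN(C[C@@H]([c:4]2[cH:1]1)c1ccccc1)C)[O:3][CH2:5][CH:2]=[CH2:11]>>CN1C[C@@H]([C:4]2=[C:6](C=C(n3cccc3)[C:8](=[O:3])[C@@H:1]2[CH2:11][CH:2]=[CH2:5])CC1)c1ccccc1`.

As drawn, the step is the Claisen rearrangement of an allyl aryl ether.

Read the drawing with me. In the reactant, O3 links the ring carbon C8 to the allyl chain, whose atoms run C5, C2, C11, with the double bond between C2 and C11. C1 is the ring carbon next to C8 and bears a hydrogen. C4, on the other side of C1, belongs to the fused seven-membered ring. In the product, C1 carries the allyl chain through C11 and keeps its hydrogen, and O3 is a carbonyl oxygen on C8.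

So what changes? One bond forms, C11-C1, and one breaks, C5-O3. O3-C8 and C2-C5 rise to double bonds, and C11-C2 becomes single. In the ring, C4-C6 becomes double, while C8-C1 and C1-C4 drop to single bonds.

What can you reason from that alone? The forecaster reasoned that the step would give up the stabilisation of the benzene ring. It expected the carbonyl at C8 to recover only part of that cost. The forecaster concluded that this loss should push the barrier up. The forecaster thought the fused ring at C4 might raise the barrier slightly. It expected the alkyl substituents to give mild electronic help, and it expected the two effects nearly to cancel.

What about the transition state? The forecaster pictured both partial bonds as long. It expected C5-O3 to be substantially stretched. It reasoned that C11-C1 should be slightly the longer one, because the carbon-carbon contact would have to overcome the loss of the ring's stabilisation.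

Now open the calculation. OrbMol v2 (a neural network potential) yielded energies and geometries. Numbers mean gas-phase electronic energy, measured from the starting minimum.

How high is the step? The calculation finds a 38.9 kcal/mol barrier. The blind guess of 36.0 kcal/mol for the barrier was 2.9 kcal/mol too low. The barrier is that of a single starting conformer.

And the product against the reactant? Here you have a reaction energy of 10.0 kcal/mol, between the minima at either end.

Next, the bonds. The Wiberg bond orders were taken from GFN2-xTB. How far have they changed at the saddle point? The two bonds that form and break show C11-C1 with a bond order of 0.35 at the transition state and C5-O3 with a bond order of 0.34. In the ring, you find C8-C1 with a bond order of 1.19, C1-C4 with a bond order of 1.25 and C4-C6 with a bond order of 1.50. Around the carbonyl and the allyl chain, the calculation gives O3-C8 with a bond order of 1.42, C2-C5 with a bond order of 1.47 and C11-C2 with a bond order of 1.46.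

Turn now to the lengths, and take the bond that breaks. The reactant has C5-O3 of length 1.42 Å at the start of the path, and the optimised saddle structure has a C5-O3 length of 2.04 Å in the transition state. The forecast of 2.20 Å for C5-O3 was 0.16 Å too long.

And the bond that forms? The product has a C11-C1 separation of 1.56 Å at the path's product end, and the transition state has C11-C1 at 2.15 Å at the saddle. The forecast of 2.30 Å for C11-C1 came out 0.15 Å too long. The potential was fitted to ωB97M-V with def2-TZVPD. To agree with DFT on steps of this kind, the energy of the saddle point was lowered by three tenths of a kcal/mol.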